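Notes to self, on one rearrangement. The forecaster could see the structures, the bonds that change, the level, the medium and what was asked; it could see no number from the calculation. The step as drawn: `OC(C[CH:4]([OH:9])[CH3:8])[CH:2]=[CH2:3]>>OC(C[CH:4]=[O:9])[CH:2]([CH3:3])[CH3:8]`.

Reading the left side: C4 is a carbinol carbon carrying O9, with H9 on that oxygen, and C8 is a methyl group on C4. C2 and C3 are the two carbons of a terminal alkene. Reading the right side: C4 and O9 are now an aldehyde carbonyl, C8 is a methyl group on C2, and the former H9 sits on C3, which has become a methyl end too. So C3-H9 and C8-C2 form, while O9-H9 and C4-C8 break. C4-O9 rises to a double bond and C2-C3 drops to a single bond. The reacting atoms form a ring of six atoms at the transition state.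

The forecaster pictured a one-step pericyclic rearrangement close to an ene-type fragmentation. It reasoned that an alkyl group leaves the carbinol carbon here in place of a hydrogen. The forecaster argued that alkyl groups were poor migrating partners, since the directional bonding at the migrating carbon would bridge two centres badly. The barrier should therefore stand above what a hydrogen-transferring retro-ene step would need. The forecaster judged the exchange of an alkene and an alcohol for an aldehyde and a saturated chain to be roughly thermoneutral to mildly downhill, and it concluded that the transition state would be central. The forecaster expected the breaking C4-C8 bond to be slightly shorter than the forming C8-C2 bond.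

Now the geometry, beginning with the methyl carbon's old partner. The path starts with C4-C8 at 1.53 Å at the reactant end of the path, and the optimised saddle point has C4-C8 at 2.03 Å at the transition state. The forecast of 2.10 Å for C4-C8 came out 0.07 Å too long, which counts as a hit.

On the new partner's side, the path ends with C8-C2 at 1.53 Å at the product end of the path, and the saddle point has C8-C2 at 2.29 Å at the transition state. The forecast of 2.25 Å for C8-C2 came out 0.04 Å too short, which counts as a hit.

The hydrogen moves in the same step. The path starts with O9-H9 at 0.97 Å at the reactant end of the path, and the saddle point has O9-H9 at 1.42 Å at the transition state. On the receiving side, the saddle point has C3-H9 at 1.24 Å, and the path ends with C3-H9 at 1.10 Å at the product end of the path.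

Next, bonding and charge. The charges are IAO charges and the bond orders are of Wiberg's kind, in the IAO basis, at B3LYP-D3(BJ)/def2-SVP. Among the bonds that break, the bond order of C4-C8 at the transition state, 0.53, is larger than that of O9-H9, 0.29. Among the bonds that form, the bond order of C8-C2 at the transition state, 0.35, is smaller than that of C3-H9, 0.59. The two bonds that change order stand at a bond order of 1.40 for C4-O9 at the transition state and a bond order of 1.32 for C2-C3. For the alkene carbon that receives the methyl group, the calculation has C2 with a charge of -0.15 e at the reactant end of the path and C2 with a charge of 0.02 e at the transition state. For the migrating hydrogen, it has H9 with a charge of 0.33 e at the reactant end of the path and H9 with a charge of 0.24 e at the transition state.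

How far has each bond come at this point? O9-H9 has made 66% of its change in bond order, and C4-C8 has made 47% of its change in bond order. C3-H9 has made 61% of its change in bond order, and C8-C2 has made 35% of its change in bond order. The four forming and breaking bonds have made 52% of their change in bond order on average. The blind forecast that the transition state would be central holds: this is a central transition state. Along the path the bonds change in one stage.

Last, the height of the climb. Barriers are counted from the minimum at the reactant end of the path; unless something else is named they are given in electronic energy, in the gas phase, at ωB97M-V/def2-TZVP//B3LYP-D3(BJ)/def2-SVP. On the geometries optimised at B3LYP-D3(BJ)/def2-SVP, the saddle point's and those of the minima on both sides, the barrier in electronic energy above the minimum at the reactant end of the path in the gas phase comes to 81.3 kcal/mol at B3LYP-D3(BJ)/def2-SVP, 90.2 kcal/mol at M06-2X/def2-TZVP and 88.0 kcal/mol at ωB97M-V/def2-TZVP. The blind forecast of 58.0 kcal/mol for the barrier in electronic energy above the minimum at the reactant end of the path at ωB97M-V/def2-TZVP//B3LYP-D3(BJ)/def2-SVP in the gas phase came out 30.0 kcal/mol too low.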